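Every bond stays in place across this step, and the start and the end share one drawing: `[NH:2](C(c1cc2ccccc2oc1=O)=O)[C:3]1([C:6]#N)[CH2:1][CH2:4][CH2:5][CH2:7][CH2:8]1`. We put our finger on the ring C3-C1-C4-C5-C7-C8, the part that folds. What happens here is a cyclohexane ring passing out of its chair. We walk around it: C1 and C8 flank C3, C5 sits across the ring from C3, and C1, C4, C5, C7 and C8 are all methylene groups. C3 alone carries substituents, which makes it a quaternary carbon. One is the nitrile, through C6; the other is the amide nitrogen N2. Past N2 comes a carbonyl, and that carbonyl is bonded to a coumarin, at the ring carbon beside the lactone carbonyl. The origin of the energies and structures is OrbMol v2, which is a neural network potential. The drawing leaves several questions open. Which group on C3 stands axial in the chair, and which equatorial? Which shapes does the ring take at the two ends of the step? How much pucker does the ring carry at each point along the way? What does the crossing cost? We take the shapes first. In the chair, C6 on C3 is equatorial and N2 on C3 is axial. The path starts from this chair, which need not be the lower one. The ring sets out as a chair and ends as a twist-boat. In the chair the total pucker of the ring is 0.58 Å, at the transition state 0.58 Å, in the twist-boat 0.80 Å. The potential aims to copy ωB97M-V with def2-TZVPD. Now we turn to the energies on the board. Energies are gas-phase electronic energy, measured from the first minimum, unless said otherwise. We write a 12.2 kcal/mol barrier in electronic energy at the top of the path. A single starting conformer lies behind the barrier. Counted from the start, the final form is 5.7 kcal/mol higher in electronic energy. Beside that we set 6.5 kcal/mol in electronic energy for the reverse step. In the free-energy column we enter 12.2 kcal/mol as the free energy of activation at 298 K (Grimme's treatment of low modes). The free energy of the step at 298 K comes to 5.5 kcal/mol. The opposite chair lies beyond this step and was not calculated.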